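The diene `C/[CH:9]=[CH:7]/[CH:3]=[CH:5]/Cl` bears a chlorine on C5 and a methyl group on C9, and these two ends are where it takes up new bonds. Its partner in the 3-chlorophenyl member is the aldehyde `O=CCc1cccc(Cl)c1`, and the reaction as drawn is `C/[CH:9]=[CH:7]/[CH:3]=[CH:5]/Cl.Clc1cccc(C[CH:1]=[O:4])c1>>C[C@@H:9]1[CH:7]=[CH:3][C@H:5](Cl)[C@H:1](Cc2cccc(Cl)c2)[O:4]1`. Two bonds form: C5-C1 joins the chlorine-bearing end to the carbonyl carbon, and C9-O4 joins the methyl-bearing end to the carbonyl oxygen. In the fluoro member the aldehyde is `[O:4]=[CH:1]CF`. The one change is the group on the carbon next to C1, a fluorine atom in one member and a 3-chlorophenyl ring in the other. The change therefore sits next to a reacting atom and not on one.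

The forecaster reasoned that the fluorine would pull electron density from the carbonyl and make C1 a better acceptor for the diene end. It reasoned that the chlorine of the aryl ring would be too remote to reach the carbonyl. The forecaster thought that the fluoromethyl group would also take up less room than the arylmethyl group. The forecaster assumed that contact between the aryl ring and the diene would offset part of this. The forecaster concluded that the fluoro member would have the lower barrier and that the attraction would keep the gap between the members limited.

For what follows, energies are given in electronic energy at ωB97M-V/def2-TZVP//B3LYP-D3(BJ)/def2-SVP in the gas phase and a barrier is counted from the separated molecules, unless something else is named. On the order of the two members, the blind forecast that the fluoro member would have the lower barrier does not hold: the barrier in electronic energy above the separated molecules at ωB97M-V/def2-TZVP//B3LYP-D3(BJ)/def2-SVP in the gas phase for the 3-chlorophenyl member, 19.1 kcal/mol, is lower than that for the fluoro member, 21.5 kcal/mol. The blind forecast of 1.5 kcal/mol for the gap by which the fluoro member would lie below the other, both barriers taken in electronic energy above the separated molecules at ωB97M-V/def2-TZVP//B3LYP-D3(BJ)/def2-SVP in the gas phase, came out 3.9 kcal/mol too large. Across the pair, the barrier in electronic energy above the separated molecules at ωB97M-V/def2-TZVP//B3LYP-D3(BJ)/def2-SVP in the gas phase of the 3-chlorophenyl member lies 2.4 kcal/mol below that of the fluoro member.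

The transition state of each member has the reacting atoms in a ring of six atoms and is endo. The changed group stands on the carbon next to C1. Bond orders are Wiberg bond orders in the IAO basis, at B3LYP-D3(BJ)/def2-SVP. The bonds to ask about are C5-C1 and then C9-O4: how far has each come at the transition state, and how evenly do they change? The two members are about the same in the mean share of their change in bond order that the two forming bonds have made, the share of its change in bond order that C5-C1 has made, the share of its change in bond order that C9-O4 has made and the synchronicity, all at the transition state. As to the place of the saddle point on the path, the transition state is central in both members.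

The path ends in the ring `C[C@@H]1C=C[C@H](Cl)[C@H](Cc2cccc(Cl)c2)O1` for the 3-chlorophenyl member and in `C[C@H]1C=C[C@@H](Cl)[C@@H](CF)O1` for the fluoro member. For these two products, the reaction energy in electronic energy between the separate, relaxed molecules of the two sides at ωB97M-V/def2-TZVP//B3LYP-D3(BJ)/def2-SVP in the gas phase for the fluoro member, -30.9 kcal/mol, and that for the 3-chlorophenyl member, -30.4 kcal/mol, are about the same. A further view of the pair comes from the method of the geometries: the barrier in electronic energy above the separated molecules at B3LYP-D3(BJ)/def2-SVP in the gas phase for the fluoro member, 15.9 kcal/mol, is higher than that for the 3-chlorophenyl member, 11.1 kcal/mol.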